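`C/[N+:1]([O-:3])=[CH:4]/c1ccc(Cl)cc1.C[C:9]#[C:8]CC#N`

C4 carries a para-chlorophenyl ring and one hydrogen, and its neighbour N1 carries a methyl group and a formal positive charge. O3 sits on N1 with a formal negative charge. In the other molecule, C9 of the triple bond carries a methyl group and C8 carries a cyanomethyl group. The step as drawn is `C/[N+:1]([O-:3])=[CH:4]/c1ccc(Cl)cc1.C[C:9]#[C:8]CC#N>>C[N:1]1[O:3][C:9](C)=[C:8](CC#N)[C@H:4]1c1ccc(Cl)cc1`.

The step drawn here, read from left to right, is a 1,3-dipolar cycloaddition of a nitrone to an alkyne.

C4-C8 and O3-C9 form, C4-N1 drops to a single bond, and C8-C9 drops to a double bond. The product is a five-membered ring with oxygen and nitrogen side by side.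

How hard should this be? From the structures one would expect a weakly activated alkyne. The forecaster reasoned that the cyano group one carbon away from the triple bond would lower the alkyne's orbital energies a little. It reasoned that the methyl group on C9 would add only a minor penalty. The forecaster expected a barrier above that of a strongly activated alkyne and well below that of an unsubstituted one. The forecaster reasoned that turning two pi bonds into two new single bonds would be strongly downhill. It expected the alkyne to give more here than an alkene, since its pi bonds would be weak next to the bonds gained. It also expected the lost aryl conjugation to offset this only slightly.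

To put numbers on the step, unless the sentence names something else, read every energy as electronic energy at ωB97M-V/def2-TZVP on geometries from B3LYP-D3(BJ)/def2-SVP in the gas phase and every barrier as measured from the separated molecules. The calculation finds a barrier that comes to 12.6 kcal/mol above the separated molecules, in electronic energy at ωB97M-V/def2-TZVP//B3LYP-D3(BJ)/def2-SVP in the gas phase. On the height of that climb, the blind forecast of 22.0 kcal/mol for the barrier in electronic energy above the separated molecules at ωB97M-V/def2-TZVP//B3LYP-D3(BJ)/def2-SVP in the gas phase was 9.4 kcal/mol too high.

A chemist will ask which energy that figure is. The vibrations come in with the zero-point correction, which yields a barrier that comes to 13.6 kcal/mol above the separated molecules, in electronic energy with zero-point energy at ωB97M-V/def2-TZVP//B3LYP-D3(BJ)/def2-SVP in the gas phase.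

The enthalpy of activation is the heat content of the saddle point minus that of the separated molecules, with zero-point and thermal terms included. For this saddle point the calculation has a barrier that comes to 13.1 kcal/mol above the separated molecules, in enthalpy at ωB97M-V/def2-TZVP//B3LYP-D3(BJ)/def2-SVP in the gas phase. Going from electronic energy to enthalpy at B3LYP-D3(BJ)/def2-SVP in the gas phase moves the barrier, counted from the separated molecules, by 0.5 kcal/mol: the two values count as about the same.

The harmonic treatment of the vibrations gives a barrier that comes to 27.3 kcal/mol above the separated molecules, in free energy (harmonic, 1 atm) at ωB97M-V/def2-TZVP//B3LYP-D3(BJ)/def2-SVP in the gas phase. Going from electronic energy to free energy (harmonic, 1 atm) at B3LYP-D3(BJ)/def2-SVP in the gas phase raises the barrier, counted from the separated molecules, by 14.7 kcal/mol. The low-mode treatment gives a barrier that comes to 28.0 kcal/mol above the separated molecules, in free energy (low modes after Grimme, 1 atm) at ωB97M-V/def2-TZVP//B3LYP-D3(BJ)/def2-SVP in the gas phase. Changing the standard state gives a barrier that comes to 25.4 kcal/mol above the separated molecules, in free energy (harmonic, 1 M) at ωB97M-V/def2-TZVP//B3LYP-D3(BJ)/def2-SVP in the gas phase. Going from electronic energy to free energy (harmonic, 1 M) at B3LYP-D3(BJ)/def2-SVP in the gas phase raises the barrier, counted from the separated molecules, by 12.8 kcal/mol. With that standard state, the low-mode treatment gives a barrier that comes to 26.1 kcal/mol above the separated molecules, in free energy (low modes after Grimme, 1 M) at ωB97M-V/def2-TZVP//B3LYP-D3(BJ)/def2-SVP in the gas phase.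

Now for the method used on the same structures. Keeping the structures of the saddle point and of the minima on both sides as B3LYP-D3(BJ)/def2-SVP gave them, the barrier in electronic energy above the separated molecules in the gas phase is 8.4 kcal/mol at B3LYP-D3(BJ)/def2-SVP, 18.9 kcal/mol at B3LYP/6-31G(d), 13.7 kcal/mol at B3LYP-D3(BJ)/def2-TZVP, 10.7 kcal/mol at ωB97X-D/def2-SVP and 12.6 kcal/mol at ωB97M-V/def2-TZVP. Taking these one by one, with B3LYP-D3(BJ)/def2-SVP as the reference, B3LYP/6-31G(d)//B3LYP-D3(BJ)/def2-SVP gives a barrier, counted from the separated molecules, that is 10.5 kcal/mol higher, in electronic energy in the gas phase. Next, with B3LYP-D3(BJ)/def2-SVP as the reference, B3LYP-D3(BJ)/def2-TZVP//B3LYP-D3(BJ)/def2-SVP gives a barrier, counted from the separated molecules, that is 5.3 kcal/mol higher, in electronic energy in the gas phase. Then, with B3LYP-D3(BJ)/def2-SVP as the reference, ωB97X-D/def2-SVP//B3LYP-D3(BJ)/def2-SVP gives a barrier, counted from the separated molecules, that is 2.3 kcal/mol higher, in electronic energy in the gas phase.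

That leaves where the step leads. The step has a -50.7 kcal/mol reaction energy between the separate, relaxed molecules of the two sides, in electronic energy at ωB97M-V/def2-TZVP//B3LYP-D3(BJ)/def2-SVP in the gas phase. The blind forecast of -40.0 kcal/mol for the reaction energy in electronic energy between the separate, relaxed molecules of the two sides at ωB97M-V/def2-TZVP//B3LYP-D3(BJ)/def2-SVP in the gas phase was 10.7 kcal/mol too high. The path has a -40.3 kcal/mol reaction energy between the minima at the two ends of the path, in electronic energy at ωB97M-V/def2-TZVP//B3LYP-D3(BJ)/def2-SVP in the gas phase. The path also has a -34.9 kcal/mol reaction energy between the minima at the two ends of the path, in electronic energy at B3LYP-D3(BJ)/def2-SVP in the gas phase.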